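`COC(=O)c1ccc[c:6]([N:1]=[N+:9]=[N-:7])[n:5]1>>COC(=O)c1ccc[c:6]2[n:1][n:9][n:7][n:5]12`

`c1cc(-c2ccoc2)[n:5][c:6]([N:1]=[N+:9]=[N-:7])c1>>c1cc(-c2ccoc2)[n:5]2[n:7][n:9][n:1][c:6]2c1`

The pair shown is made of two reactions of a single class: each time, from left to right as drawn, an azide-tetrazole ring closure.

One group is all that separates the two drawings: the methoxycarbonyl member carries a methoxycarbonyl group on the ring carbon where the 3-furyl member carries a 3-furyl group. Each left-hand side is a pyridine ring with two substituents flanking the ring nitrogen N5: the azide chain on C6, attached through N1 and running through N9 to the end nitrogen N7, and the changed group on the other carbon bonded to N5. Each right-hand side is a fused bicycle: a five-membered tetrazole ring of C6, N1, N9, N7 and N5, sharing the C6-N5 bond with a six-membered ring. In both reactions the right-hand side has one bond that the left-hand side lacks, N5-N7, which closes the five-membered ring, and no bond is gone. C6-N1 gains double-bond character. The formal charges drawn on N9 and N7 on the left-hand side are absent on the right-hand side. On both sides the changed group stands on the ring carbon bonded to N5, so it sits next to an atom whose bonds change.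

A reaction energy is, for both members, the difference between the reactant and the product, each at its lowest located minimum, left-hand side subtracted from right-hand side; the same structures, those optimised at B3LYP-D3(BJ)/def2-SVP, are used at both levels; the four reaction energies are electronic energies, computed for the gas phase; lower means more negative or less positive, and a lower member is named only where the two differ by more than 1.0 kcal/mol. For the reaction energy at B3LYP/def2-SVP the calculation returns 5.7 kcal/mol for the methoxycarbonyl member and 1.4 kcal/mol for the 3-furyl member, so that the 3-furyl member lies 4.3 kcal/mol lower. The methoxycarbonyl member's reaction energy at B3LYP-D3(BJ)/def2-SVP amounts to 4.6 kcal/mol, the 3-furyl member's to 0.0 kcal/mol; the 3-furyl member's reaction energy is the lower of the two, by 4.6 kcal/mol. The difference, the 3-furyl member's reaction energy less the methoxycarbonyl member's, is itself a reaction energy: that of a formal exchange, the 3-furyl member's reaction run forwards and the methoxycarbonyl member's run backwards. On going from B3LYP/def2-SVP to B3LYP-D3(BJ)/def2-SVP the reaction energy of the methoxycarbonyl member shifts by -1.1 kcal/mol, the one of the 3-furyl member by -1.4 kcal/mol; that takes the difference from -4.3 kcal/mol to -4.6 kcal/mol: a change of 0.3 kcal/mol. For 447 counted pairs from 391 reactions of the class, by size, reaction energies shift by 0.7 kcal/mol in the median and differences change by 0.1 kcal/mol; eight in ten differences change by no more than 0.1 kcal/mol; 166 pairs can be ranked at B3LYP/def2-SVP, and at B3LYP-D3(BJ)/def2-SVP the ranking is unchanged in 159, reversed in none and lost, as too close, in 7; this pair was itself counted for the class. If a pair is a new one of this class, the difference at B3LYP-D3(BJ)/def2-SVP can be put equal to the one at B3LYP/def2-SVP, a rule that is off by 0.1 kcal/mol or less eight times out of ten; of the 166 ranked pairs the ranking survives in 159; for a single reaction energy the median shift is 0.7 kcal/mol: at least twice a difference's 0.1 kcal/mol; the 0.1 kcal/mol reflects how the differences scatter, not how accurate either level is. This pair's own difference changes by 0.3 kcal/mol between the two settings, outside the rule's 0.1 kcal/mol; and the 3-furyl member keeps the lower reaction energy from B3LYP/def2-SVP to B3LYP-D3(BJ)/def2-SVP.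

How often such an estimate holds was counted on some computed cases of the class; for further cases it may hold less often.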